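`F[C:2]1=[CH:4][CH:3]=[CH:6][C@H:1]1[SiH3:9]>>F[C@:2]1([SiH3:9])[CH:4]=[CH:3][CH:6]=[CH:1]1`

`C[C:2]1=[CH:4][CH:3]=[CH:6][C@@H:1]1[SiH3:9]>>C[C@@:2]1([SiH3:9])[CH:4]=[CH:3][CH:6]=[CH:1]1`

The two reactions drawn here belong to one class: read from left to right, each is a [1,5]-sigmatropic shift of a silyl group around a cyclopentadiene ring.

The single change between the two structures is the group on C2, an atom that gains a bond in the reaction: a fluorine atom in the fluoro member, a methyl group in the methyl member. Each starting molecule is a cyclopentadiene, a five-membered carbon ring of C1, C2, C4, C3 and C6, with double bonds at C2-C4 and C3-C6. C1 is the one saturated ring carbon, and it carries a hydrogen and the silyl group, attached through Si9. In both reactions the Si9-C2 bond forms and the Si9-C1 bond breaks. Around the ring, C1-C6 and C4-C3 each rise to a double bond, while C2-C4 and C3-C6 each drop to a single bond. Each product is again a cyclopentadiene, with C2 now the saturated ring carbon, carrying the silyl group and the fluorine atom or the methyl group.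

The zero of both barriers is the reactant at its lowest located minimum; one set of geometries, from B3LYP-D3(BJ)/def2-SVP, serves both levels; the kind of energy and the medium stay the same throughout: electronic energy, in the gas phase; at 1.0 kcal/mol or less a gap counts as too close to call.

At B3LYP-D3(BJ)/def2-SVP the calculation gives 19.8 kcal/mol for the fluoro member and 15.3 kcal/mol for the methyl member; between the two lies a gap of 4.5 kcal/mol, the methyl member being the lower.

At B3LYP-D3(BJ)/def2-TZVP, the fluoro member has a barrier of 19.1 kcal/mol and the methyl member one of 15.2 kcal/mol; between the two lies a gap of 3.9 kcal/mol, the methyl member being the lower.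

The change from B3LYP-D3(BJ)/def2-SVP to B3LYP-D3(BJ)/def2-TZVP moves the fluoro member's barrier by -0.7 kcal/mol and the methyl member's by -0.1 kcal/mol: the gap (the methyl member's barrier less the fluoro member's) goes from -4.5 kcal/mol to -3.9 kcal/mol and so moves by 0.6 kcal/mol.

Taking the counted pairs of the class together, 132 pairs of 107 reactions, the same change of level moves a barrier by 0.4 kcal/mol in the median and a pair's gap by 0.3 kcal/mol, sizes without sign; eight of ten gaps move by 0.6 kcal/mol or less; among the 98 pairs with a called gap at B3LYP-D3(BJ)/def2-SVP the order is the same at B3LYP-D3(BJ)/def2-TZVP for 93, the other way round for none and too close to call for 5; this pair is one of those counted.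

Turning to a further pair of the class, the estimate of the gap at B3LYP-D3(BJ)/def2-TZVP is the gap at B3LYP-D3(BJ)/def2-SVP, to within 0.6 kcal/mol in eight cases of ten; against a gap's 0.3 kcal/mol, a barrier's own median move is 0.4 kcal/mol: more, but not twice as much; how true either level is lies outside these numbers.

This pair's own move of the gap, 0.6 kcal/mol, lies within the 0.6 kcal/mol that covers eight cases of ten; the methyl member has the lower barrier at B3LYP-D3(BJ)/def2-SVP and at B3LYP-D3(BJ)/def2-TZVP alike: the order holds.

How often such an estimate holds was counted on some computed cases of the class; for further cases it may hold less often.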